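As drawn, `FC(F)(F)[C:1]#[N+:7][O-:4].N#CC[N:6]=[CH2:3]>>N#CC[N:6]1[C:1](C(F)(F)F)=[N:7][O:4][CH2:3]1` places a trifluoromethyl group on C1 of the nitrile oxide and a cyanomethyl group on N6 of the imine. As drawn, from left to right, this step is a 1,3-dipolar cycloaddition of a nitrile oxide to an imine.

The nitrile oxide `[O-:4][N+:7]#[C:1]C(F)(F)F` contributes a chain of three reacting atoms, C1, N7 and O4. C1 is triply bonded to N7, which bears a formal positive charge. O4 is joined to N7 by a single bond and bears a formal negative charge. C1 carries the trifluoromethyl group as its one further substituent. The imine `[CH2:3]=[N:6]CC#N` contributes two reacting atoms, N6 and C3, joined by a double bond. C3 is a methylene end with two hydrogens and no other substituent. N6 carries a methylene carbon, and that carbon bears the cyano group.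

Two bonds form between the molecules. C1-N6 forms, joining the carbon end of the nitrile oxide to the nitrogen of the imine. O4-C3 forms, joining the oxygen end of the nitrile oxide to the methylene end of the imine. C1-N7 drops to a double bond, and N6-C3 drops to a single bond. The O4-N7 bond is drawn single on both sides of the arrow. The trifluoromethyl group and the cyanomethyl group stand outside these changes.

The product `N#CC[N:6]1[CH2:3][O:4][N:7]=[C:1]1C(F)(F)F` holds a new ring through N6, C1, N7, O4 and C3, and it carries no formal charge. In that ring C1 bears the trifluoromethyl group, N6 bears the cyanomethyl group, and C3 keeps its two hydrogens.

In this class two molecules meet at the saddle point; level, geometries and harmonic frequencies: B3LYP-D3(BJ)/def2-SVP, gas phase; both barriers count from the separated molecules. The energy that vibrations keep at absolute zero, the zero-point energy, differs between starting point and saddle point: that difference is added. A correction of +0.7 kcal/mol leads from 6.5 kcal/mol in electronic energy to 7.2 kcal/mol with zero-point energy. Four in five of 57 counted reactions of the class show a correction from +0.5 kcal/mol to +1.4 kcal/mol, median +0.8 kcal/mol. What to try on a further reaction of the class: add 0.8 kcal/mol, allow a margin of 0.6 kcal/mol; at least four cases in five stayed inside that. For this reaction the sum is 7.3 kcal/mol, the computed barrier 7.2 kcal/mol: a gap of 0.1 kcal/mol, inside the margin.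

How often such an estimate holds was counted on some computed cases of the class; for further cases it may hold less often.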